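`[CH:2]#[CH:7].N#CC[S:3][OH:6]>>N#CC[S@@:3]([CH:7]=[CH2:2])=[O:6]`

`[CH:2]#[CH:7].c1cncc([S:3][OH:6])c1>>c1cncc([S@:3]([CH:7]=[CH2:2])=[O:6])c1`

As drawn, from left to right, either reaction is a syn addition of a sulfenic acid to an alkyne over five centres, giving the vinyl sulfoxide.

Both reactions share one alkyne, ethyne, in which C2 and C7 are joined by a triple bond and each carries a hydrogen. Both also share the reacting unit of the second molecule, in which S3 bears a hydroxyl group made up of O6 and H6. In each reaction the C2-H6 bond forms, the C7-S3 bond forms and the O6-H6 bond breaks, so H6 ends on C2 and S3 ends on C7. The C2-C7 bond is drawn double in the products, and so is the sulfur-oxygen bond.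

The one group that is changed is the other substituent on S3. The cyanomethyl member has a methylene carbon bonded to S3, and that carbon bears the cyano group. The 3-pyridyl member has a carbon of a six-membered pyridine ring bonded to S3, and one ring carbon separates that position from the ring nitrogen. In either member the group stands directly on S3, an atom that gains a bond in the reaction. The products are cyanomethyl vinyl sulfoxide and 3-pyridyl vinyl sulfoxide, in which S3 carries O6, the vinyl group built from C7 and C2, and the changed group.

Gaps of 1.0 kcal/mol or less are left uncalled; each structure is the one optimised at B3LYP-D3(BJ)/def2-SVP, whatever the level of its energy; the zero of both barriers is the separated molecules; electronic energy and the gas phase apply to every barrier here.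

At B3LYP-D3(BJ)/def2-SVP the barrier is 10.4 kcal/mol for the cyanomethyl member and 8.1 kcal/mol for the 3-pyridyl member: the two lie 2.3 kcal/mol apart, and the 3-pyridyl member has the lower barrier.

The cyanomethyl member comes to a barrier of 16.5 kcal/mol at ωB97M-V/def2-TZVP, the 3-pyridyl member to one of 13.5 kcal/mol: the two lie 3.0 kcal/mol apart, and the 3-pyridyl member has the lower barrier.

The cyanomethyl member's barrier moves by +6.1 kcal/mol from B3LYP-D3(BJ)/def2-SVP to ωB97M-V/def2-TZVP, the 3-pyridyl member's by +5.4 kcal/mol: the gap (the 3-pyridyl member's barrier less the cyanomethyl member's) goes from -2.3 kcal/mol to -3.0 kcal/mol and so moves by 0.7 kcal/mol.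

For the 274 pairs counted in this class, which 197 reactions make up, the median size of a barrier's move is 6.2 kcal/mol, that of a gap's move 0.3 kcal/mol; 0.8 kcal/mol or less is the move of eight gaps in ten; of the 119 pairs whose gap is called at B3LYP-D3(BJ)/def2-SVP, the order at ωB97M-V/def2-TZVP is the same in 107, the reverse in none and too close to call in 12; this pair is one of those counted.

As for a further pair of this class, what the gap is at B3LYP-D3(BJ)/def2-SVP serves as the estimate at ωB97M-V/def2-TZVP, and eight of ten stay within 0.8 kcal/mol of that; a barrier by itself moves by 6.2 kcal/mol in the median, at least twice as far as a gap (0.3 kcal/mol); how true either level is lies outside these numbers.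

Worked on this pair: a move of 0.7 kcal/mol, within the allowance of 0.8 kcal/mol; the 3-pyridyl member has the lower barrier at B3LYP-D3(BJ)/def2-SVP and at ωB97M-V/def2-TZVP alike: the order holds.

How often such an estimate holds was counted on some computed cases of the class; for further cases it may hold less often.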